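I begin with the ring in which the bonds change, and I read it off the drawing: `CC(=O)[C:1]#[N+:9][N-:8]C.C[C:2]#[C:7]C(F)F>>CC(=O)[c:1]1[n:9][n:8](C)[c:2](C)[c:7]1C(F)F`. Five atoms make up that ring: C1, N9, N8, C2 and C7. As drawn, from left to right, this step is a 1,3-dipolar cycloaddition of a nitrile imine to an alkyne. Partner A is `C[N-:8][N+:9]#[C:1]C(C)=O`, which bears C1, N8 and N9, and partner B is `C[C:2]#[C:7]C(F)F`, which bears C2 and C7.

I list what has to happen. Two bonds form, C1-C7 and N8-C2. Nothing breaks as drawn. The drawing pairs C7 with C1 and C2 with N8. Now the neighbours. C1 carries an acetyl group. N8 carries a methyl group. C2 carries a methyl group too. C7 carries the difluoromethyl group.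

Three things stay open for me. How far apart are these atoms at the saddle point? How much of each new bond exists there? How high is the climb?

I go to the saddle point. It has C1-C7 at 2.32 Å and N8-C2 at 2.51 Å at the transition state. For scale, the path ends with C1-C7 at 1.42 Å at the product end of the path and N8-C2 at 1.37 Å. I want a measure of progress next. The charges are IAO charges and the bond orders are of Wiberg's kind, in the IAO basis, at B3LYP-D3(BJ)/def2-SVP. The two new bonds stand at a C1-C7 bond order of 0.20 at the transition state and an N8-C2 bond order of 0.15. On progress, C1-C7 stands at 16% of its change in bond order, and N8-C2 stands at 12% of its change in bond order. The saddle point is early.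

What about the bonds already there? Partner A has a C1-N9 bond order of 2.00 at the transition state and an N9-N8 bond order of 1.52, and partner B has a C7-C2 bond order of 2.57.

Does the motion at the saddle point involve both new bonds? I check the imaginary mode. The structure has a single imaginary frequency of 297i cm-1, and of the stretching of the two forming bonds in the imaginary mode, C1-C7 makes up 72%. Is there a stop on the way to the ring? The path has a single stage.

Which pairing of frontier orbitals lies closer in energy? I compare both directions across the partners. The gap from the HOMO of partner A to the LUMO of partner B at B3LYP-D3(BJ)/def2-SVP, 6.7 eV, is larger than the gap from the HOMO of partner B to the LUMO of partner A at B3LYP-D3(BJ)/def2-SVP, 6.3 eV.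

Now I commit to the energy. Unless something else is named, barriers are counted from the complex of the two partners and given in electronic energy with zero-point energy, in the gas phase, at ωB97M-V/def2-TZVP//B3LYP-D3(BJ)/def2-SVP. The calculation gives a barrier of 13.2 kcal/mol at ωB97M-V/def2-TZVP//B3LYP-D3(BJ)/def2-SVP in the gas phase, in electronic energy with zero-point energy, above the complex of the two partners. Where does the step end? I trace the path to the ring and find a -107.1 kcal/mol reaction energy at ωB97M-V/def2-TZVP//B3LYP-D3(BJ)/def2-SVP in the gas phase, in electronic energy with zero-point energy, between the minima at the two ends of the path.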